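What does a reader need to know about a methyl group that changes nitrogens inside one molecule? The forecaster thought of a displacement at a saturated carbon, carried out within a ring. The starting structure is `[H]/N=C(\N[NH:6][CH3:8])[N:7](C)N`, and the drawn product is `[H]/N=C(\N[NH-:6])[N+:7](C)([CH3:8])N`. The methyl carbon C8 is bonded to N6 on one arm, and N7 sits on the other arm of the same central carbon. C8-N7 forms and C8-N6 breaks, and the reacting atoms close a ring of five atoms at the transition state. As drawn, N6 ends with a formal negative charge and N7 with a formal positive one.

The forecaster reasoned that two weak partial bonds at one carbon would be costly. It reasoned that the ring would force a bent approach on the migrating carbon. The forecaster argued that separated charges without a surrounding medium should place the product high above the neutral reactant. From that it inferred a late transition state, and it expected the barrier to be raised by the same penalty. The forecaster pictured C8 between the two nitrogens, and it expected the breaking bond to be stretched beyond the forming one.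

What has to be known before anything else? Whether the path has one saddle point or several. According to the calculation, the path has a single stage, and the saddle point carries a single imaginary frequency of 555i cm-1.

Where does the methyl carbon stand there? The reference lengths come from the ends of the path: the calculation gives a C8-N6 distance of 1.45 Å at the reactant end of the path and a C8-N7 distance of 1.50 Å at the product end of the path. At the saddle point itself, C8-N7 at the transition state, 1.94 Å, is shorter than C8-N6, 2.29 Å.

Distances alone do not say how much bonding is left. One convention is needed here: the bond orders are of Wiberg's kind, in the IAO basis and the charges are IAO charges, at B3LYP-D3(BJ)/def2-SVP. The calculation then gives C8-N7 with a bond order of 0.52 at the transition state and C8-N6 with a bond order of 0.41. Counted as progress, on average the two forming and breaking bonds stand at 59% of their change in bond order, with a synchronicity of 0.94 at the transition state.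

Where does the charge go while the methyl group is in flight? On the nitrogen that gives up the methyl group the calculation finds -0.30 e on N6 at the reactant end of the path and -0.58 e on N6 at the transition state. On the receiving nitrogen it finds -0.12 e on N7 at the reactant end of the path and 0.04 e on N7 at the transition state.

How high is the climb? A convention comes before any energy: barriers are counted from the minimum at the reactant end of the path; unless something else is named they are given in electronic energy, in the gas phase, at ωB97M-V/def2-TZVP//B3LYP-D3(BJ)/def2-SVP. The calculation gives an 89.0 kcal/mol barrier in electronic energy above the minimum at the reactant end of the path at ωB97M-V/def2-TZVP//B3LYP-D3(BJ)/def2-SVP in the gas phase. Does that number hang on the functional chosen? In the calculation, the same saddle point gives a barrier in electronic energy above the minimum at the reactant end of the path in the gas phase of 86.6 kcal/mol at B3LYP-D3(BJ)/def2-SVP, 89.9 kcal/mol at M06-2X/def2-TZVP and 89.0 kcal/mol at ωB97M-V/def2-TZVP. The other end of the path is fixed by a reaction energy of 56.0 kcal/mol in electronic energy between the minima at the two ends of the path at ωB97M-V/def2-TZVP//B3LYP-D3(BJ)/def2-SVP in the gas phase.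

Now the items, one by one. On the forming bond: the blind forecast of 1.94 Å for C8-N7 at the transition state came out exactly right, which counts as a hit. On the breaking bond: the forecast of 2.08 Å for C8-N6 came out 0.21 Å too short. On the place of the saddle point along the path: the blind forecast that the transition state would be late does not hold: the saddle point is central. On the height of the barrier: the blind forecast of 62.0 kcal/mol for the barrier in electronic energy above the minimum at the reactant end of the path at ωB97M-V/def2-TZVP//B3LYP-D3(BJ)/def2-SVP in the gas phase came out 27.0 kcal/mol too low.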